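`CCC=[C:6]=[O:2].CO[CH:8]=[C:1]=O`

Two bonds have to be made: C8-C6 and C1-O2. Two more bonds change without breaking: C8-C1 drops to a single bond, and C6-O2 drops to a single bond. No atom leaves, so every atom of both starting molecules ends up in the product.

Look at the partners as drawn. In `CCC=[C:6]=[O:2]`, C6 is the central ketene carbon. It carries O2 on one side and, on the other, the carbon that bears the ethyl group. In `CO[CH:8]=[C:1]=O`, C1 is the central ketene carbon, and its neighbour C8 bears the methoxy group. The new bonds tie the two molecules together at two places, and in the product `CC/C=[C:6]1\[O:2][C:1](=O)[C@@H:8]1OC` the atoms C6, O2, C1 and C8 make up a four-membered ring. C1 keeps its carbonyl oxygen, C8 keeps the methoxy group, and C6 keeps a double bond outside the ring to the carbon bearing the ethyl group. As drawn, from left to right, this step is a [2+2] cycloaddition of two ketenes to a 4-alkylidene beta-lactone (the diketene type).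

The saddle point and the minima on both sides were optimised at B3LYP-D3(BJ)/def2-SVP, and every other level here is a single point on those geometries. Anyone planning this coupling wants a barrier, but a barrier always belongs to a level. How high is this one, and how far does the number differ from level to level? Unless something else is named, an energy here is an electronic energy at B3LYP-D3(BJ)/def2-SVP in the gas phase, and a barrier is counted from the separated molecules.

Start with the shifts, taking one level at a time. For the opening case, going from B3LYP-D3(BJ)/def2-SVP to B3LYP/6-31G(d)//B3LYP-D3(BJ)/def2-SVP, in electronic energy in the gas phase, raises the barrier, counted from the separated molecules, by 3.8 kcal/mol. A different functional name comes next, and here going from B3LYP-D3(BJ)/def2-SVP to PBE0-D3(BJ)/def2-TZVP//B3LYP-D3(BJ)/def2-SVP, in electronic energy in the gas phase, moves the barrier, counted from the separated molecules, by 0.7 kcal/mol, which counts as about the same. Two levels remain, which share one functional name and differ in basis set. On the first of them, going from B3LYP-D3(BJ)/def2-SVP to ωB97X-D/def2-SVP//B3LYP-D3(BJ)/def2-SVP, in electronic energy in the gas phase, raises the barrier, counted from the separated molecules, by 2.7 kcal/mol. On the second, going from B3LYP-D3(BJ)/def2-SVP to ωB97X-D/def2-TZVP//B3LYP-D3(BJ)/def2-SVP, in electronic energy in the gas phase, raises the barrier, counted from the separated molecules, by 4.0 kcal/mol.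

And the barriers themselves? In the calculation, the barrier in electronic energy above the separated molecules in the gas phase, always with the saddle point and the minima on both sides as optimised at B3LYP-D3(BJ)/def2-SVP, comes to 12.1 kcal/mol at B3LYP-D3(BJ)/def2-SVP, 15.9 kcal/mol at B3LYP/6-31G(d), 11.5 kcal/mol at PBE0-D3(BJ)/def2-TZVP, 14.8 kcal/mol at ωB97X-D/def2-SVP and 16.1 kcal/mol at ωB97X-D/def2-TZVP.

Then the other end of the step: where does the ring product lie against the two separate ketenes, level by level? The step comes out with a -39.0 kcal/mol reaction energy in electronic energy between the separate, relaxed molecules of the two sides at B3LYP-D3(BJ)/def2-SVP in the gas phase. Next stands a -36.0 kcal/mol reaction energy in electronic energy between the separate, relaxed molecules of the two sides at B3LYP/6-31G(d)//B3LYP-D3(BJ)/def2-SVP in the gas phase. After that comes a -42.0 kcal/mol reaction energy in electronic energy between the separate, relaxed molecules of the two sides at PBE0-D3(BJ)/def2-TZVP//B3LYP-D3(BJ)/def2-SVP in the gas phase. The remaining pair is a -44.1 kcal/mol reaction energy in electronic energy between the separate, relaxed molecules of the two sides at ωB97X-D/def2-SVP//B3LYP-D3(BJ)/def2-SVP in the gas phase and a -38.3 kcal/mol reaction energy in electronic energy between the separate, relaxed molecules of the two sides at ωB97X-D/def2-TZVP//B3LYP-D3(BJ)/def2-SVP in the gas phase.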